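In `CO[CH2:9][O:6][N:3](C)N(C)C` the methylene carbon C9 carries two oxygen atoms: the oxygen of a methoxy group on one side and O6 on the other. O6 is bonded in turn to N3, which bears a methyl group and a dimethylamino group, so that N3 is one end of a nitrogen-nitrogen single bond. C9 and N3 are thus separated only by O6.

The product `CO[CH2:9][N+:3](C)(N(C)C)[O-:6]` keeps every substituent where it was. What changes is the position of the methoxymethyl group: C9-O6 breaks and C9-N3 forms, while the bond between O6 and N3 is drawn single on both sides. N3 ends with four substituents and a formal positive charge, and O6, now bonded to N3 alone, carries the formal negative charge. A neutral reactant with no formal charges becomes a product with two of them on neighbouring atoms.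

Two questions are open. How high is the barrier for moving C9 from O6 to N3? And how far does that number depend on the level at which the energy is evaluated, once the structures are fixed?

The convention comes before the numbers: unless something else is named, an energy here is an electronic energy at B3LYP-D3(BJ)/def2-SVP in the gas phase, and a barrier is counted from the minimum at the reactant end of the path. The saddle point and the two minima were optimised at B3LYP-D3(BJ)/def2-SVP, and each further level enters as a single point on those structures. For the migration of the methoxymethyl group, the barrier in electronic energy above the minimum at the reactant end of the path in the gas phase, always with the saddle point and the minima on both sides as optimised at B3LYP-D3(BJ)/def2-SVP, comes to 68.6 kcal/mol at B3LYP-D3(BJ)/def2-SVP, 70.4 kcal/mol at B3LYP/def2-SVP, 68.1 kcal/mol at M06-2X/def2-TZVP and 66.5 kcal/mol at ωB97M-V/def2-TZVP.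

The reaction energies are a separate matter. The geometry's own level yields a 22.3 kcal/mol reaction energy in electronic energy between the minima at the two ends of the path at B3LYP-D3(BJ)/def2-SVP in the gas phase. Without the dispersion term the calculation returns a 24.6 kcal/mol reaction energy in electronic energy between the minima at the two ends of the path at B3LYP/def2-SVP//B3LYP-D3(BJ)/def2-SVP in the gas phase. The third level in the series has an 18.4 kcal/mol reaction energy in electronic energy between the minima at the two ends of the path at M06-2X/def2-TZVP//B3LYP-D3(BJ)/def2-SVP in the gas phase, and the fourth has a 19.1 kcal/mol reaction energy in electronic energy between the minima at the two ends of the path at ωB97M-V/def2-TZVP//B3LYP-D3(BJ)/def2-SVP in the gas phase.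

There remain the shifts of the barrier against the geometry's own level, taken in the same order. As for the dispersion term, at B3LYP-D3(BJ)/def2-SVP, in electronic energy, the D3(BJ) dispersion term lowers the barrier, counted from the minimum at the reactant end of the path, by 1.9 kcal/mol. For the next level, in electronic energy in the gas phase, the change from B3LYP-D3(BJ)/def2-SVP to M06-2X/def2-TZVP//B3LYP-D3(BJ)/def2-SVP moves the barrier, counted from the minimum at the reactant end of the path, by 0.5 kcal/mol, which counts as about the same. For the remaining one, in electronic energy in the gas phase, the change from B3LYP-D3(BJ)/def2-SVP to ωB97M-V/def2-TZVP//B3LYP-D3(BJ)/def2-SVP lowers the barrier, counted from the minimum at the reactant end of the path, by 2.1 kcal/mol.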